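Every bond stays in place across this step, and the start and the end carry one drawing. I have two structures to read. The first is `CC(C)[CH2:5][n:10]1[c:1]([c:6]([Cl:7])nc(-n2ccc(n2)C)c1=O)-[c:3]1[c:9]([F:4])ccc[c:8]1[F:2]`, molecule A. The second is `c1c[c:12]([cH:20]cc1OC(F)(F)F)-[n:19]1[c:15](-[c:14]2[c:18]([F:17])ccc[c:16]2[F:21])[c:13](nc1Cl)[Cl:11]`, molecule B. The origin of both energies and geometries is OrbMol v2 (a neural network potential). I look for the bond that turns in each drawing. Each shows a biaryl-type turn through the plane. Both axes tie a benzene ring to a ring with nitrogen in it, and that is what they share. Here is what differs. C1 sits in a six-membered ring, where the carbon beyond N10 holds a carbonyl oxygen. C15 sits in a five-membered ring, where the carbon beyond N19 holds a second chlorine.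

I walk through molecule A first, and I start with the atoms that flank C1-C3. Next to the axis of molecule A, N10 bears a methylene carbon, C6 bears a chlorine, C8 bears a fluorine and C9 bears a fluorine. Now I follow the benzene ring as it swings round. In the first minimum the angle between the two ring planes of molecule A is about 70°, at the saddle point 7°, in the second minimum about 70°. The torsion angle C6-C1-C3-C9 of molecule A is 179° in the transition structure. I pair up the flanking atoms. At the saddle point C6 of molecule A faces C8 and N10 faces C9. I check each edge in turn. On the edge where C6 of molecule A faces C8, the closest contact at the saddle point is Cl7···F2 at 2.65 Å. Where N10 of molecule A passes C9, the nearest approach is H5···F4 at 2.20 Å. Then I check the axis and the angle beside it. C1-C3 of molecule A keeps the value 1.48 Å from start to end. In the first minimum the angle C6-C1-C3 of molecule A is 122°, at the transition state 128°, in the second minimum 122°.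

Molecule B gets the same walk from me. Around C14-C15 of molecule B, C13 bears a chlorine, N19 bears an aryl ring, C18 bears a fluorine and C16 bears a fluorine. I follow its benzene ring round too. At the saddle point the twist of one ring against the other of molecule B comes to 6°; it is about 60° in the first minimum and about 60° in the second minimum. At the saddle point C18 of molecule B faces N19 and C16 faces C13. I note that C12 is the benzene carbon bonded to N19. Where C18 of molecule B passes N19, F17···C12 closes to 2.46 Å at the transition state. At the saddle point, where C16 of molecule B meets C13, F21···Cl11 is down to 2.64 Å. At the saddle point C14-C15 of molecule B comes to 1.49 Å; it is 1.46 Å in the first minimum and 1.46 Å in the second minimum. In the first minimum the angle C14-C15-C13 of molecule B is 132°, at the transition state 133°, in the second minimum 132°. I also watch the outer ring on N19. A turn about N19-C12 of molecule B comes with the motion.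

I want to be clear about what stands behind the energies. The potential approximates ωB97M-V/def2-TZVPD. I fix my zero before I write anything down. The measure is gas-phase electronic energy, from the starting minimum. I now set down a climb of 32.4 kcal/mol to the saddle point for molecule A and a 22.1 kcal/mol barrier for molecule B. Each barrier comes from one starting conformer only. End minus start of molecule A comes to 0.0 kcal/mol, and the two count as level. End minus start of molecule B is 0.1 kcal/mol, too little to call one the lower. I put the two barriers side by side. The barrier of molecule A is 10.3 kcal/mol higher than that of molecule B. I look away from the axis before I stop. Molecule A carries a methyl-bearing five-membered ring with two nitrogens, and molecule B carries a trifluoromethoxy group on its outer benzene ring. The molecules differ in more than the groups next to the axis. I add one last note to my page. A single way over the top was computed in each molecule, and others may exist.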